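Look at the drawing first: `COC(=O)c1ccc(/[C:3](=[N:4]\C)[N:2]=[N+:6]=[N-:7])cc1>>COC(=O)c1ccc(-[c:3]2[n:4](C)[n:7][n:6][n:2]2)cc1`. The forecaster reasoned that no bond has to break here and that the azide should simply bend until its end nitrogen is captured. The step drawn here, read from left to right, is an azide-tetrazole ring closure.

You can follow all of this with only the drawing in hand, so read it with me. On the left, C3 is double-bonded to N4, and N4 carries a methyl group. C3 also carries the aryl ring, with the ester group at the para position. N2 joins C3 to the azide chain, which runs on through N6 to N7. On the right, N7 is joined to N4, so a ring closes. Which bond has to form, then? N4-N7 forms. The product now holds a five-membered ring of one carbon and four nitrogens.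

What should this closure cost? The forecaster reasoned that the main expense should be bending the linear azide and bringing the lone pair of N4 into position. And what should the substituents do? The ester should draw electron density away from N4 and raise the barrier somewhat, while the methyl group on N4 should help a little. The aryl ring should also give up some conjugation as it twists out of plane on the way up. The forecaster concluded with a single figure for the barrier from these considerations.

Now think about the forming bond, since you would want a distance as well as an energy. The forecaster expected N4-N7 to stay long at the transition state, since the azide end should be soft. And where should the transition state lie along the path? The forecaster argued that forming the ring should release a great deal of energy; the transition state should then lie on the early side, with the azide only partly bent.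

So let us turn to the calculation, starting with the path itself. The path has a single stage, and its saddle point has a single imaginary frequency of 283i cm-1.

How high is the climb, then? Barriers are counted from the minimum at the reactant end of the path; unless something else is named they are given in electronic energy with zero-point energy, in the gas phase, at ωB97M-V/def2-TZVP//B3LYP-D3(BJ)/def2-SVP. On the geometries optimised at B3LYP-D3(BJ)/def2-SVP, the saddle point's and those of the minima on both sides, the barrier in electronic energy with zero-point energy above the minimum at the reactant end of the path in the gas phase comes to 12.7 kcal/mol at B3LYP-D3(BJ)/def2-SVP, 13.4 kcal/mol at B3LYP-D3(BJ)/def2-TZVP, 13.2 kcal/mol at PBE0-D3(BJ)/def2-SVP, 13.8 kcal/mol at ωB97X-D/6-311+G(d,p) and 13.4 kcal/mol at ωB97M-V/def2-TZVP. The blind forecast of 20.0 kcal/mol for the barrier in electronic energy with zero-point energy above the minimum at the reactant end of the path at ωB97M-V/def2-TZVP//B3LYP-D3(BJ)/def2-SVP in the gas phase was 6.6 kcal/mol too high.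

And what separates the two ends of the path? For the whole step, the calculation arrives at a -21.6 kcal/mol reaction energy in electronic energy with zero-point energy between the minima at the two ends of the path at ωB97M-V/def2-TZVP//B3LYP-D3(BJ)/def2-SVP in the gas phase.

Now go back to the forming bond and compare the two geometries. The optimised structures have an N4-N7 distance of 1.35 Å at the product end of the path and an N4-N7 distance of 2.19 Å at the transition state. The forecast of 2.05 Å for N4-N7 was 0.14 Å too short, which counts as a hit.

How far has the bonding come at the saddle point? Charges are IAO charges and bond orders are Wiberg bond orders in the IAO basis, at B3LYP-D3(BJ)/def2-SVP. Around the azide end, the calculation has an N4-N7 bond order of 0.32 at the transition state and an N6-N7 bond order of 2.21. On the carbon, the two remaining bonds show a C3-N2 bond order of 1.09 and an N4-C3 bond order of 1.74. N4-N7 has covered 23% of the way to its product bond order. The blind forecast that the transition state would be early holds: the transition state is early.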